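`[H]/[N:1]=[CH:3]\C.C[CH2:8][NH:9][NH2:6]`

Notes to self on this step. C8-C3 forms and H6-N1 forms, while C8-N9 breaks and N6-H6 breaks. C3-N1 drops to a single bond and N9-N6 rises to a double bond. The whole change is `[H]/[N:1]=[CH:3]\C.C[CH2:8][NH:9][NH2:6]>>C[CH:3]([NH2:1])[CH2:8]C.[H]/[N:6]=[N:9]\[H]`. Read plainly: the ethyl group of `CCNN` leaves N9 for C3 of `[H]/N=C\C`, and H6 goes from N6 to N1, which leaves `CCC(C)N` and `[H]/N=N\[H]`. At the saddle point the reacting atoms form a ring of six atoms: C8, C3, N1, H6, N6 and N9.

The saddle point and the minima on both sides were optimised at B3LYP-D3(BJ)/def2-SVP in the gas phase. Every other level here is a single point on those structures. So, two questions for later me: how high is the barrier at each level, and how many kcal/mol separate each level from the geometry's own?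

Unless something else is named, an energy here is an electronic energy at B3LYP-D3(BJ)/def2-SVP in the gas phase, and a barrier is counted from the separated molecules. The geometry's own level gives a barrier in electronic energy above the separated molecules at B3LYP-D3(BJ)/def2-SVP in the gas phase that comes to 63.4 kcal/mol. With the dispersion term left off and the basis set kept, the calculation gives a barrier in electronic energy above the separated molecules at B3LYP/def2-SVP//B3LYP-D3(BJ)/def2-SVP in the gas phase that comes to 70.5 kcal/mol. Then the two levels on the other basis set. The calculation has a barrier in electronic energy above the separated molecules at M06-2X/def2-TZVP//B3LYP-D3(BJ)/def2-SVP in the gas phase that comes to 76.8 kcal/mol. The remaining level comes with a barrier in electronic energy above the separated molecules at ωB97M-V/def2-TZVP//B3LYP-D3(BJ)/def2-SVP in the gas phase that comes to 77.6 kcal/mol.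

Now the two sides of the equation. How far apart do the products and the starting molecules lie at each level? The geometry's own level gives a reaction energy in electronic energy between the separate, relaxed molecules of the two sides at B3LYP-D3(BJ)/def2-SVP in the gas phase that comes to 5.7 kcal/mol. Left without the dispersion term, the calculation has a reaction energy in electronic energy between the separate, relaxed molecules of the two sides at B3LYP/def2-SVP//B3LYP-D3(BJ)/def2-SVP in the gas phase that comes to 7.0 kcal/mol. On the other basis set, the next level gives a reaction energy in electronic energy between the separate, relaxed molecules of the two sides at M06-2X/def2-TZVP//B3LYP-D3(BJ)/def2-SVP in the gas phase that comes to 5.2 kcal/mol. The remaining one gives a reaction energy in electronic energy between the separate, relaxed molecules of the two sides at ωB97M-V/def2-TZVP//B3LYP-D3(BJ)/def2-SVP in the gas phase that comes to 3.9 kcal/mol.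

Back to the barrier, this time as shifts, in the same order of levels. The dispersion term comes up for its own line here. At B3LYP-D3(BJ)/def2-SVP, in electronic energy, the D3(BJ) dispersion term lowers the barrier, counted from the separated molecules, by 7.1 kcal/mol. Then the other basis set, one level at a time. Set against B3LYP-D3(BJ)/def2-SVP, M06-2X/def2-TZVP//B3LYP-D3(BJ)/def2-SVP raises the barrier, counted from the separated molecules, by 13.4 kcal/mol, both in electronic energy in the gas phase. For the remaining level, set against B3LYP-D3(BJ)/def2-SVP, ωB97M-V/def2-TZVP//B3LYP-D3(BJ)/def2-SVP raises the barrier, counted from the separated molecules, by 14.2 kcal/mol, both in electronic energy in the gas phase.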